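`[H]/[N:3]=[C:8]1\[CH:2]=[CH:5]C[CH:1]=[CH:4][NH:7]1`

Let us start with the bonds. C1-C5 forms, and that new bond closes a three-membered ring across the methylene carbon that sits between C1 and C5. N3-H7 forms while N7-H7 breaks, so the hydrogen H7 leaves the ring nitrogen and ends on the nitrogen outside the ring. We write the reactant `[H]/[N:3]=[C:8]1\[CH:2]=[CH:5]C[CH:1]=[CH:4][NH:7]1` on the left and the product `C1[CH:5]2[CH:2]=[C:8]([NH2:3])[N:7]=[CH:4][CH:1]12` on the right, and we read the remaining changes off the two drawings. C5-C2 drops to a single bond, and C8-C2 rises to a double bond. C8-N3 drops to a single bond, which turns the imine nitrogen into an amino group. C4-N7 rises to a double bond, and C1-C4 drops to a single bond. The seven-membered ring of the starting material becomes a six-membered ring fused to a cyclopropane. At the saddle point the reacting atoms form a ring of eight atoms, and everything happens in the same step.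

Now we need energies, and here is our convention: energies are given in electronic energy at B3LYP-D3(BJ)/def2-SVP in the gas phase, unless something else is named, and a barrier is counted from the minimum at the reactant end of the path. How high is the climb to this saddle point? We obtain a 58.7 kcal/mol barrier in electronic energy above the minimum at the reactant end of the path at B3LYP-D3(BJ)/def2-SVP in the gas phase. And where does the product end lie? The two minima are separated by a reaction energy in electronic energy between the minima at the two ends of the path at B3LYP-D3(BJ)/def2-SVP in the gas phase that comes to 9.2 kcal/mol.

What does the same saddle point give at the other levels we have? We begin by taking the dispersion term away, which leaves a 58.7 kcal/mol barrier in electronic energy above the minimum at the reactant end of the path at B3LYP/def2-SVP//B3LYP-D3(BJ)/def2-SVP in the gas phase. As for the correction itself, at B3LYP-D3(BJ)/def2-SVP, in electronic energy, the D3(BJ) dispersion term moves the barrier, counted from the minimum at the reactant end of the path, by 0.1 kcal/mol, which counts as about the same. For the product end this level has a reaction energy in electronic energy between the minima at the two ends of the path at B3LYP/def2-SVP//B3LYP-D3(BJ)/def2-SVP in the gas phase that comes to 9.2 kcal/mol.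

Then we turn to the remaining level, where we find a 56.0 kcal/mol barrier in electronic energy above the minimum at the reactant end of the path at M06-2X/def2-TZVP//B3LYP-D3(BJ)/def2-SVP in the gas phase. The two ends of the path now show a reaction energy in electronic energy between the minima at the two ends of the path at M06-2X/def2-TZVP//B3LYP-D3(BJ)/def2-SVP in the gas phase that comes to 4.0 kcal/mol. Which way does the barrier shift, and by how much? Set against B3LYP-D3(BJ)/def2-SVP, M06-2X/def2-TZVP//B3LYP-D3(BJ)/def2-SVP lowers the barrier, counted from the minimum at the reactant end of the path, by 2.7 kcal/mol, both in electronic energy in the gas phase.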